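I start with what the forecaster had. It could see the structures, the bonds that change, the level and the medium. It could see no number of the calculation. I take the same view of the step as drawn: `COC(OC)[C:6](=[O:1])[CH2:5][B:3]1OCCCO1>>COC(OC)[C:6]([O:1][B:3]1OCCCO1)=[CH2:5]`

As drawn, from left to right, this step is a 1,3-shift of boron from carbon to oxygen in an alpha-boryl ketone.

I read the left side. B3 carries two ring oxygens and is bonded to the methylene carbon C5. C5 is bonded to C6. C6 is the carbonyl carbon, double-bonded to O1, and it also holds a carbon with two methoxy groups. I read the right side. B3 now sits on O1. The bond B3-O1 forms and B3-C5 breaks. C5-C6 rises to a double bond. C6-O1 drops to a single bond. That is my reading of the drawing, and I commit to it.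

Now the reasoning that came from this drawing. The forecaster pictured an intramolecular shift through a cyclic arrangement that binds B3 to both C5 and O1. It reasoned that the two ring oxygens would dampen the Lewis acidity of boron. That should make coordination to O1 less favourable and raise the barrier. From these arguments the forecaster guessed a figure for the barrier. The forecaster expected the step to release energy because a boron-oxygen bond would be much stronger than a boron-carbon bond. That should put the transition state before the midpoint. The forecaster judged that the cyclic geometry would force progress in both bonds at once, which would pull the transition state to a central position. It expected B3-C5 to be clearly stretched at that point. It expected B3-O1 to be still clearly longer than its final value.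

I move to the calculation now, and I begin with energies. Here unless something else is named, barriers are counted from the reactant at its lowest located minimum and given in electronic energy, in the gas phase, at B3LYP-D3(BJ)/def2-SVP. I take the two ends of the path. Between them the calculation has a -11.8 kcal/mol reaction energy at B3LYP-D3(BJ)/def2-SVP in the gas phase, in electronic energy, between the reactant and the product, each at its lowest located minimum. Next I take the climb. It comes out as a 33.8 kcal/mol barrier at B3LYP-D3(BJ)/def2-SVP in the gas phase, in electronic energy, above the reactant at its lowest located minimum. The blind forecast of 24.0 kcal/mol for the barrier in electronic energy above the reactant at its lowest located minimum at B3LYP-D3(BJ)/def2-SVP in the gas phase came out 9.8 kcal/mol too low.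

Now the breaking bond. I begin on the left, with a B3-C5 distance of 1.58 Å at the reactant end of the path. Then comes a B3-C5 distance of 1.87 Å at the transition state. The forecast of 2.05 Å for B3-C5 came out 0.18 Å too long.

Now the forming bond. I begin on the right this time, with a B3-O1 distance of 1.38 Å at the product end of the path. Then comes a B3-O1 distance of 1.59 Å at the transition state. The forecast of 1.75 Å for B3-O1 came out 0.16 Å too long.

How far have the bonds come? I need a scale for that. Here the charges are IAO charges and the bond orders are of Wiberg's kind, in the IAO basis. The optimised structure has B3-O1 with a bond order of 0.63 at the transition state and B3-C5 with a bond order of 0.51. Beside them stand C5-C6 with a bond order of 1.35 and C6-O1 with a bond order of 1.34.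

I check the atoms as well, each against itself. The left end has B3 with a charge of 0.49 e at the reactant end of the path, C5 with a charge of -0.45 e and O1 with a charge of -0.39 e. The saddle point has B3 with a charge of 0.55 e at the transition state, C5 with a charge of -0.44 e and O1 with a charge of -0.38 e.

Now I put the progress into shares. B3-O1 stands at 61% of its change in bond order, and B3-C5 stands at 47% of its change in bond order. The two forming and breaking bonds have made 54% of their change in bond order on average. The calculation also has a synchronicity of 0.87 at the transition state. The path has a single stage. As for the place of the saddle point on the path, the blind forecast that the transition state would be central holds: the transition state is central.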